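`C[N:9]1[CH2:8][C@:2](C)(c2ccccc2)[C:3]1=O`

Watch two bonds, C2-C3 and C8-N9, in this reaction: `C[N:9]1[CH2:8][C@:2](C)(c2ccccc2)[C:3]1=O>>C[N:9]=[C:3]=O.C[C:2](c1ccccc1)=[CH2:8]`. Both of them break, and no new bond forms between atoms that were apart. As drawn, from left to right, this step is a [2+2] cycloreversion of a beta-lactam to an alkene and an isocyanate.

Look at what you start from: the reactant holds a four-membered ring. C2 carries a methyl group and a phenyl group, N9 carries a methyl group, and C3 carries the carbonyl oxygen. What happens to the bonds that stay? C2-C8 rises to a double bond, which gives the alkene, and N9-C3 rises to a double bond, which gives the isocyanate. The ring opens into two molecules.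

How high is the saddle point between these two ends? And when somebody says "the barrier", which number do they mean? Let us settle the ground before any figure. Unless something else is named, an energy here is an electronic energy at ωB97M-V/def2-TZVP on geometries from B3LYP-D3(BJ)/def2-SVP in the gas phase and a barrier is counted from the reactant at its lowest located minimum. On that ground the calculation finds a barrier that comes to 59.6 kcal/mol in electronic energy above the reactant at its lowest located minimum at ωB97M-V/def2-TZVP//B3LYP-D3(BJ)/def2-SVP in the gas phase.

Is that the only number for this saddle point? Go from one kind of energy to the next and see. With the vibrations at their zero point, you reach a barrier that comes to 56.7 kcal/mol in electronic energy with zero-point energy above the reactant at its lowest located minimum at ωB97M-V/def2-TZVP//B3LYP-D3(BJ)/def2-SVP in the gas phase. Turn to enthalpy, and the same saddle point stands at a barrier that comes to 57.0 kcal/mol in enthalpy above the reactant at its lowest located minimum at ωB97M-V/def2-TZVP//B3LYP-D3(BJ)/def2-SVP in the gas phase. Free energy comes next, and with the harmonic treatment you get a barrier that comes to 56.1 kcal/mol in free energy (harmonic, 1 atm) above the reactant at its lowest located minimum at ωB97M-V/def2-TZVP//B3LYP-D3(BJ)/def2-SVP in the gas phase. What about the low modes? Treated after Grimme, they give a barrier that comes to 56.4 kcal/mol in free energy (low modes after Grimme, 1 atm) above the reactant at its lowest located minimum at ωB97M-V/def2-TZVP//B3LYP-D3(BJ)/def2-SVP in the gas phase.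

Now the standard state. The standard state of a free energy names the pressure or concentration to which each species is referred, a gas at a fixed pressure or a dissolved species at a fixed concentration. Move to the other standard state, and the harmonic treatment gives a barrier that comes to 56.1 kcal/mol in free energy (harmonic, 1 M) above the reactant at its lowest located minimum at ωB97M-V/def2-TZVP//B3LYP-D3(BJ)/def2-SVP in the gas phase. The low-mode treatment there gives a barrier that comes to 56.4 kcal/mol in free energy (low modes after Grimme, 1 M) above the reactant at its lowest located minimum at ωB97M-V/def2-TZVP//B3LYP-D3(BJ)/def2-SVP in the gas phase.

Every barrier so far shares one zero, the one named at the outset. Where else can you start the count? The minimum at the reactant end of the path is a starting point of its own, and counted from there the calculation has a barrier that comes to 58.3 kcal/mol in electronic energy above the minimum at the reactant end of the path at ωB97M-V/def2-TZVP//B3LYP-D3(BJ)/def2-SVP in the gas phase.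

Where does the step lead? The step has a reaction energy that comes to 9.1 kcal/mol in electronic energy between the minima at the two ends of the path at ωB97M-V/def2-TZVP//B3LYP-D3(BJ)/def2-SVP in the gas phase. The calculation also has a reaction energy that comes to 6.6 kcal/mol in electronic energy between the minima at the two ends of the path at B3LYP-D3(BJ)/def2-SVP in the gas phase.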